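Seeing a carbonyl group and an allene side by side, the forecaster thought of a thermal four-centre ring closure. The structures as drawn are `C=[C:9]=[CH:7]C` and `C[C:1](=[O:5])O`, and the product is the four-membered cyclic ether `C=[C:9]1[CH:7](C)[O:5][C:1]1(C)O`, which keeps a methylene group outside the ring. To fix the names: partner A is `C=[C:9]=[CH:7]C`, which bears C7 and C9, and partner B is `C[C:1](=[O:5])O`, which bears C1 and O5. Two new bonds are needed. C1-C9 forms between the carbonyl carbon and the middle carbon of the allene. O5-C7 forms between the carbonyl oxygen and the allene carbon that carries the methyl group. No bond is broken outright.

The forecaster reasoned that a closure of this kind between two double bonds is unfavourable by orbital symmetry, so that the path would have to twist and pay for it. It reasoned that the hydroxyl group feeds electrons toward the carbonyl carbon and should make it a poorer target. The forecaster judged the middle carbon of the allene to be a poor attacker as well, so that this orientation would gain nothing from charge separation. It thought that the gas phase would offer no help to separated charges either. From all this the forecaster expected a high barrier.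

On the geometry, the forecaster pictured the carbon-carbon contact as the one carrying the unfavourable interaction, and it expected that contact to be the longer of the two. The oxygen was thought to be the better attacker, so that it should reach its carbon somewhat sooner. The forecaster assumed a product with little energy to give away, and it expected a saddle point midway along the path.

Now to what the calculation gives, starting with the geometry. At the saddle point the reacting atoms form a ring of four atoms. The carbon-carbon contact comes out as C1-C9 measuring 1.91 Å at the transition state, against C1-C9 measuring 1.53 Å at the product end of the path. On that distance, the blind forecast of 2.10 Å for C1-C9 at the transition state is 0.19 Å longer than the calculated value. The optimised structure has O5-C7 measuring 2.10 Å, and the finished ring has O5-C7 measuring 1.45 Å at the product end of the path. The blind forecast of 1.95 Å for O5-C7 at the transition state is 0.15 Å shorter than the calculated value and counts as a hit. But the guess that the carbon-carbon contact would be the longer of the two does not hold.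

How far have the bonds come at this point? A word on the measures used: the charges are IAO charges and the bond orders are of Wiberg's kind, in the IAO basis, at B3LYP-D3(BJ)/def2-SVP. By these measures the bond order of O5-C7 at the transition state, 0.26, is smaller than that of C1-C9, 0.44. The two old double bonds appear as C7-C9 with a bond order of 1.28 at the transition state and C1-O5 with a bond order of 1.24. On the same scale, C1-C9 has covered 46% of the way to its product bond order, while O5-C7 has covered 28% of the way to its product bond order. So the guess that the oxygen would reach its carbon sooner does not hold. Electrons move between the two molecules as well: partner A has given up 0.21 e of charge at the transition state. Across both new bonds, the two forming bonds have made 37% of their change in bond order on average at the transition state. As to where the saddle point lies on the path, the blind forecast that the transition state would be central does not hold: the saddle point is early.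

That leaves the height of the climb, which needs a convention: unless something else is named, an energy here is an electronic energy at M06-2X/def2-TZVP on geometries from B3LYP-D3(BJ)/def2-SVP in the gas phase, and a barrier is counted from the separated molecules. Two other methods, applied to the same structures, can be set beside it. One computed value is a barrier in electronic energy above the separated molecules at B3LYP-D3(BJ)/def2-SVP in the gas phase that comes to 57.6 kcal/mol. Another is a barrier in electronic energy above the separated molecules at ωB97M-V/def2-TZVP//B3LYP-D3(BJ)/def2-SVP in the gas phase that comes to 60.4 kcal/mol. The third method yields a barrier in electronic energy above the separated molecules at M06-2X/def2-TZVP//B3LYP-D3(BJ)/def2-SVP in the gas phase that comes to 62.7 kcal/mol. For this number, the blind forecast of 40.0 kcal/mol for the barrier in electronic energy above the separated molecules at M06-2X/def2-TZVP//B3LYP-D3(BJ)/def2-SVP in the gas phase lies 22.7 kcal/mol under the calculated value.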